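`FC(F)(F)C1(C(F)(F)F)C[C:8](=[O+:7][O-:9])C1`

Two methylene groups sit next to the reacting carbon C8 in `FC(F)(F)C1(C(F)(F)F)C[C:8](=[O+:7][O-:9])C1>>FC(F)(F)C1(C(F)(F)F)C[C:8]2(C1)[O:9][O:7]2`. The step drawn here, read from left to right, is a closure of a carbonyl oxide to a dioxirane. C8 is a member of a four-membered carbocycle, and the two methylene carbons link it to the fourth ring carbon, which bears two trifluoromethyl groups. In the reactant, C8 carries no hydrogen and is doubly bonded to O7. O7 bears a formal positive charge and is singly bonded to the terminal oxygen O9, which bears a formal negative charge and has no other bond. C8 and O9 are the two ends of the three-atom chain through O7, and these ends are the atoms that must join. The C8-O9 bond forms, and C8-O7 drops to a single bond. New in the product is a three-membered ring of C8, O7 and O9, which shares only C8 with the carbocycle; C8 now bears two oxygens and two methylene carbons, and neither oxygen bears a formal charge. Both barriers start from the reactant at its lowest located minimum; B3LYP-D3(BJ)/def2-SVP, gas phase, is the level of geometries, harmonic frequencies and energies alike; in this class one molecule passes through the saddle point. No vibration is ever at rest; what all of them keep at absolute zero is the zero-point energy, and its change enters the barrier. This step's correction, -0.9 kcal/mol, is the barrier with zero-point energy, 18.7 kcal/mol, less the electronic barrier, 19.6 kcal/mol. Over 32 counted steps of the class: a median correction of -0.9 kcal/mol, -1.4 kcal/mol to -0.7 kcal/mol for four in five; this step's correction lies inside that range. The class's lesson for a further step: electronic barrier less 0.9 kcal/mol for the barrier with zero-point energy; a margin of 0.5 kcal/mol covered at least four in five counted steps. Here: 19.6 kcal/mol less 0.9 kcal/mol leaves 18.7 kcal/mol, against 18.7 kcal/mol computed: 0.0 kcal/mol apart, inside the margin.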